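Student: Which bonds change when this alkyne meets boron trichloride, and what can I take from the barrier of the step?

Tutor: Start with the groups at the reacting atoms in `FC(F)(F)[C:6]#[CH:2].Cl[B:7](Cl)[Cl:5]>>FC(F)(F)/[C:6](=[CH:2]/[B:7](Cl)Cl)[Cl:5]`. The alkyne `[CH:2]#[C:6]C(F)(F)F` has a triple bond between C2 and C6: C6 bears the trifluoromethyl group, and C2 bears a single hydrogen. The partner `Cl[B:7](Cl)[Cl:5]` is boron trichloride: B7 bears three chlorine atoms, and Cl5 is the one that reacts. The step drawn here, read from left to right, is a haloboration of an alkyne, boron and the halogen adding to one side over four centres. Now take the bonds one at a time. C2-B7 forms, which places the boron on the carbon that bears the hydrogen. C6-Cl5 forms, which places the chlorine on the carbon that bears the trifluoromethyl group. B7-Cl5 breaks, and Cl5 passes from boron to C6. The triple bond between C2 and C6 is drawn as a double bond in the product `FC(F)(F)/[C:6]([Cl:5])=[CH:2]/[B:7](Cl)Cl`. There, C2 bears the hydrogen and a boron with two chlorine atoms, while C6 bears Cl5 and the trifluoromethyl group.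

All barriers rest on electronic energies from B3LYP-D3(BJ)/def2-SVP; a barrier is counted from the separated molecules; no structure was relaxed in a solvent model: each such model acts on the gas-phase geometries as they are. From the gas phase to a conductor-like polarizable continuum model of acetonitrile this step's barrier goes from 19.8 kcal/mol to 17.8 kcal/mol; that makes a shift of -2.0 kcal/mol. Looking at all 56 counted steps of this class, eight of ten shifts lie from -5.6 kcal/mol to -1.0 kcal/mol, around a median of -3.3 kcal/mol; this step belongs to those counted and lies within that span. If a further step of this class is in question, take 3.3 kcal/mol off the value in the gas phase, and the result estimates that step's barrier in the conductor-like model of acetonitrile; that estimate has a margin of 2.3 kcal/mol (so far does the span reach from its median); the margin is on the shift alone, not on how true the continuum model is; with 2.3 kcal/mol of margin on 3.3 kcal/mol, eight cases of ten share the sign of the shift, while its size runs from -5.6 kcal/mol to -1.0 kcal/mol. Taking this step as the case, 19.8 kcal/mol less 3.3 kcal/mol is 16.5 kcal/mol; in the conductor-like model of acetonitrile the calculation finds 17.8 kcal/mol; the gap, 1.3 kcal/mol, lies inside the margin; without the 3.3 kcal/mol of the rule the gap is 2.0 kcal/mol.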